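Let us begin with what the forecaster can see: the structures, the bonds that change, the level and the medium. What it cannot see is any number of the calculation. The step as drawn is `C[C:10]1=[CH:1][CH:9]=[C:6](c2ccc(Cl)cc2)[CH2:2][S:7](=O)(=O)[CH2:4]1>>C[C:10](/[CH:1]=[CH:9]\[C:6](c1ccc(Cl)cc1)=[CH2:2])=[CH2:4].O=[S:7]=O`.

As drawn, from left to right, this step is a cheletropic loss of sulfur dioxide from a 2,7-dihydrothiepine 1,1-dioxide to a hexa-1,3,5-triene whose middle double bond is cis along the chain.

Counting round the ring we meet seven atoms: S7, C2, C6, C9, C1, C10 and C4. C6 bears the chlorophenyl group and C10 bears a methyl group. The methylene carbons C2 and C4 are both bonded to S7, the sulfur of the sulfone. C2-S7 and C4-S7 break, and sulfur dioxide leaves. In the drawn product C2-C6, C10-C4 and C9-C1 each rise to a double bond, and C6-C9 and C1-C10 each drop to a single bond.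

What should a chemist make of this from the drawing? The forecaster mistakenly reasoned that the aryl group on C6 would delocalise an incipient allylic radical or charge at C2, though C6 is the middle carbon of that allyl unit, and neither radical nor charge spreads into a group there. It reasoned that a ring of this kind would give up sulfur dioxide readily, and that the aryl group would make the barrier lower still. From that mistaken premise about the aryl group, it expected C2-S7 to run longer than C4-S7 at the saddle point, with the group's supposed help reaching C2 through C6. The forecaster judged that both bonds would be stretched and partly broken, and it concluded that the transition state would be central.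

Now we turn to the calculation. What follows is free energy (harmonic, 1 M) at ωB97M-V/def2-TZVP on geometries from B3LYP-D3(BJ)/def2-SVP in the gas phase wherever nothing else is named, with each barrier counted from the minimum at the reactant end of the path. How high is the climb? The calculation gives a barrier of 35.4 kcal/mol in free energy (harmonic, 1 M) above the minimum at the reactant end of the path at ωB97M-V/def2-TZVP//B3LYP-D3(BJ)/def2-SVP in the gas phase. The blind forecast of 27.0 kcal/mol for the barrier in free energy (harmonic, 1 M) above the minimum at the reactant end of the path at ωB97M-V/def2-TZVP//B3LYP-D3(BJ)/def2-SVP in the gas phase lies 8.4 kcal/mol under the calculated value. At the far end of the path stands a reaction energy in free energy (harmonic, 1 M) between the minima at the two ends of the path at ωB97M-V/def2-TZVP//B3LYP-D3(BJ)/def2-SVP in the gas phase that comes to 15.7 kcal/mol.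

Next we look at the saddle point itself, which carries a single imaginary frequency of 238i cm-1. Take the bond beside the aryl-bearing carbon: along the path we go from C2-S7 at 1.84 Å at the reactant end of the path to C2-S7 at 2.18 Å at the transition state. The forecast of 2.45 Å for C2-S7 is 0.27 Å longer than the calculated value. The other breaking bond runs from C4-S7 at 1.83 Å at the reactant end of the path to C4-S7 at 2.55 Å at the transition state. The forecast of 2.35 Å for C4-S7 is 0.20 Å shorter than the calculated value. The guess that C2-S7 would run longer than C4-S7 at the saddle point does not hold.

How far has each bond come? By bond order is meant the Wiberg bond order in the IAO basis, by charge the IAO charge, at B3LYP-D3(BJ)/def2-SVP. The breaking bonds come with C2-S7 with a bond order of 0.40 at the transition state and C4-S7 with a bond order of 0.18. In the carbon chain we find C2-C6 with a bond order of 1.36, C10-C4 with a bond order of 1.58 and C9-C1 with a bond order of 1.56. The two bonds drawn double in the ring stand with C6-C9 with a bond order of 1.29 and C1-C10 with a bond order of 1.25. On the sulfur we read a charge of 1.91 e on S7 at the reactant end of the path, and beside it a charge of 1.47 e on S7 at the transition state.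

As for the motion across the barrier, C2-S7 makes up 60% of the stretching of the two breaking bonds in the imaginary mode, and C4-S7 makes up 40% of the stretching of the two breaking bonds in the imaginary mode. Put as progress, C2-S7 has covered 50% of the way to its product bond order at the transition state, and C4-S7 has covered 76% of the way to its product bond order. On average the two breaking bonds stand at 63% of their change in bond order. Beside these figures we can set a synchronicity of 0.80 at the transition state. The path runs in one stage. On the sequence of the two bonds, along the path C4-S7 changes before C2-S7, and at the transition state, C2-S7 is less advanced than C4-S7.

The blind forecast that the transition state would be central does not hold: the saddle point is late.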